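How far does the barrier of this step differ from one level of theory to the next?

Good question, and we begin with the molecules themselves. Here is the step as drawn: `N#C[c:3]1[cH:7][cH:2]o[cH:8]1.COC(=O)[C:4](CO)=[CH2:1]>>COC(=O)[C@@:4]1(CO)[C@@H:8]2O[C@@H:2]([CH:7]=[C:3]2C#N)[CH2:1]1`. In the five-membered ring, C3 carries the cyano group. C8 stands between C3 and the ring oxygen, C2 is also bonded to that oxygen, and C7 lies between C2 and C3. In the open-chain molecule, C4 carries the ester group and a hydroxymethyl group, and its double-bond partner C1 is a methylene end. Two bonds form, C2-C1 and C8-C4. C1-C4 drops to a single bond, as do C2-C7 and C3-C8, and C7-C3 rises to a double bond.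

As drawn, from left to right, this step is a Diels-Alder reaction.

The saddle point and the minima on both sides were optimised at B3LYP-D3(BJ)/def2-SVP, and every other level we take is a single point on those geometries. At the saddle point the reacting atoms form a ring of six atoms, and the shape is endo. What barrier does the geometry's own level give? And what shift does each other level bring against it?

Energies are given in electronic energy at B3LYP-D3(BJ)/def2-SVP in the gas phase and a barrier is counted from the separated molecules, unless something else is named. The calculation gives a barrier that comes to 11.3 kcal/mol in electronic energy above the separated molecules at B3LYP-D3(BJ)/def2-SVP in the gas phase. The step comes with a reaction energy of -13.7 kcal/mol in electronic energy between the separate, relaxed molecules of the two sides at B3LYP-D3(BJ)/def2-SVP in the gas phase. Every shift below is counted against that barrier.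

We begin with B3LYP/def2-SVP. The step there has a barrier that comes to 22.9 kcal/mol in electronic energy above the separated molecules at B3LYP/def2-SVP//B3LYP-D3(BJ)/def2-SVP in the gas phase. It comes with a reaction energy of -2.7 kcal/mol in electronic energy between the separate, relaxed molecules of the two sides at B3LYP/def2-SVP//B3LYP-D3(BJ)/def2-SVP in the gas phase. In electronic energy in the gas phase, the change from B3LYP-D3(BJ)/def2-SVP to B3LYP/def2-SVP//B3LYP-D3(BJ)/def2-SVP raises the barrier, counted from the separated molecules, by 11.6 kcal/mol.

Next stand two levels that share a name and differ in basis set, PBE0-D3(BJ)/def2-SVP and PBE0-D3(BJ)/def2-TZVP. What does each give? One of them gives a barrier that comes to 8.0 kcal/mol in electronic energy above the separated molecules at PBE0-D3(BJ)/def2-SVP//B3LYP-D3(BJ)/def2-SVP in the gas phase. It comes with a reaction energy of -22.6 kcal/mol in electronic energy between the separate, relaxed molecules of the two sides at PBE0-D3(BJ)/def2-SVP//B3LYP-D3(BJ)/def2-SVP in the gas phase. In electronic energy in the gas phase, the change from B3LYP-D3(BJ)/def2-SVP to PBE0-D3(BJ)/def2-SVP//B3LYP-D3(BJ)/def2-SVP lowers the barrier, counted from the separated molecules, by 3.3 kcal/mol. The other gives a barrier that comes to 13.5 kcal/mol in electronic energy above the separated molecules at PBE0-D3(BJ)/def2-TZVP//B3LYP-D3(BJ)/def2-SVP in the gas phase. It comes with a reaction energy of -16.8 kcal/mol in electronic energy between the separate, relaxed molecules of the two sides at PBE0-D3(BJ)/def2-TZVP//B3LYP-D3(BJ)/def2-SVP in the gas phase. In electronic energy in the gas phase, the change from B3LYP-D3(BJ)/def2-SVP to PBE0-D3(BJ)/def2-TZVP//B3LYP-D3(BJ)/def2-SVP raises the barrier, counted from the separated molecules, by 2.2 kcal/mol.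

The remaining pair is ωB97X-D/def2-SVP and ωB97X-D/6-311+G(d,p). One of them gives a barrier that comes to 14.1 kcal/mol in electronic energy above the separated molecules at ωB97X-D/def2-SVP//B3LYP-D3(BJ)/def2-SVP in the gas phase. It comes with a reaction energy of -18.9 kcal/mol in electronic energy between the separate, relaxed molecules of the two sides at ωB97X-D/def2-SVP//B3LYP-D3(BJ)/def2-SVP in the gas phase. In electronic energy in the gas phase, the change from B3LYP-D3(BJ)/def2-SVP to ωB97X-D/def2-SVP//B3LYP-D3(BJ)/def2-SVP raises the barrier, counted from the separated molecules, by 2.8 kcal/mol. The other gives a barrier that comes to 17.3 kcal/mol in electronic energy above the separated molecules at ωB97X-D/6-311+G(d,p)//B3LYP-D3(BJ)/def2-SVP in the gas phase. It comes with a reaction energy of -15.4 kcal/mol in electronic energy between the separate, relaxed molecules of the two sides at ωB97X-D/6-311+G(d,p)//B3LYP-D3(BJ)/def2-SVP in the gas phase. In electronic energy in the gas phase, the change from B3LYP-D3(BJ)/def2-SVP to ωB97X-D/6-311+G(d,p)//B3LYP-D3(BJ)/def2-SVP raises the barrier, counted from the separated molecules, by 6.0 kcal/mol.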